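Question: what does the step `CO[c:6]1[cH:1][cH:8]c(=O)o[cH:7]1.C[C:5]#[C:3]C=O>>CO[C:6]1=[CH:1][C@@H:8]2C(=O)O[C@H:7]1[C:5](C)=[C:3]2C=O` make from its two molecules, and which bonds change between the two sides? On `CO[c:6]1[cH:1][cH:8]c(=O)o[cH:7]1` the reacting atoms C8 and C7 each carry one hydrogen; C8 stands next to the ring carbonyl carbon, C7 stands next to the ring oxygen, and C6, the other ring neighbour of C7, bears the methoxy group. On `C[C:5]#[C:3]C=O` the alkyne carbon C3 bears the formyl group and the alkyne carbon C5 bears the methyl group. As drawn, from left to right, this step is a Diels-Alder reaction of a 2-pyrone with an alkyne. The product side is one molecule, `CO[C:6]1=[CH:1][C@@H:8]2C(=O)O[C@H:7]1[C:5](C)=[C:3]2C=O`, which holds all the carbon and oxygen atoms of both partners. Two bonds form: C8-C3 joins the two partners at one end, and C7-C5 joins them at the other. No bond breaks. With the ring of the pyrone drawn with double bonds between C8 and C1 and between C6 and C7, C8-C1 drops to a single bond, C6-C7 drops to a single bond, and C1-C6 rises to a double bond. C3-C5, a triple bond in the alkyne, is a double bond in the product. C8 and C7 are bridgeheads in the product, linked by three two-atom bridges: C1 with C6, C3 with C5, and the lactone carbonyl carbon with the ring oxygen. Both bridgeheads are drawn with a defined configuration. Each reaction energy is taken between the separate, relaxed molecules of the two sides; the geometries come from B3LYP-D3(BJ)/def2-SVP and stay the same at both levels; the comparison is of electronic energies in the gas phase. This step's reaction energy reads -36.5 kcal/mol at B3LYP/def2-SVP and -45.9 kcal/mol at B3LYP-D3(BJ)/def2-SVP: a shift of -9.4 kcal/mol. For this class (389 counted steps), the median shift is -9.0 kcal/mol, with eight of ten between -10.6 kcal/mol and -7.8 kcal/mol; among those counted, this step lies inside that span. For a further step of this class, the class's rule gives that step's reaction energy at B3LYP-D3(BJ)/def2-SVP as the one at B3LYP/def2-SVP less 9.0 kcal/mol, usually to within 1.6 kcal/mol, that span's farthest reach from its median; it is the shift's spread that the margin measures: how near either level comes to the true value is another matter. For this step the rule yields -36.5 kcal/mol less 9.0 kcal/mol, that is -45.5 kcal/mol; at B3LYP-D3(BJ)/def2-SVP the calculation gives -45.9 kcal/mol; the two values lie 0.4 kcal/mol apart, inside the margin.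

How often such an estimate holds was counted on some computed cases of the class; for further cases it may hold less often.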